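How far has each of the two new bonds come at the top of the barrier in this step? The step, as drawn, is `CC[N+:6](=[CH2:3])[O-:7].c1coc([C:8]#[N:2])n1>>CC[N:6]1[CH2:3][N:2]=[C:8](c2ncco2)[O:7]1`. As drawn, from left to right, this step is a 1,3-dipolar cycloaddition of a nitrone to a nitrile. Partner A is `[CH2:3]=[N+:6]([O-:7])CC`, which bears C3, N6 and O7, and partner B is `[N:2]#[C:8]c1ncco1`, which bears N2 and C8.

Start with what the structures show. In partner A, C3 is a methylene end double-bonded to N6, and N6 also carries an ethyl group and O7, with the formal plus charge on N6 and the formal minus charge on O7. In partner B, C8 and N2 make up the cyano group, and C8 stands on a five-membered ring holding one oxygen and one nitrogen, at the ring carbon between those two. Two bonds form, C3-N2 and O7-C8, and they close a new five-membered ring of C3, N2, C8, O7 and N6. C3-N6 drops to a single bond, and N2-C8 is drawn as a double bond in the product. A drawing of the two ends gives no distances at the saddle point, and that is what has to be known next.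

The reacting atoms at the transition state form a ring of five atoms, with lengths of 2.07 Å for C3-N2 and 1.86 Å for O7-C8 at the transition state. For comparison, the product has C3-N2 measuring 1.45 Å at the product end of the path and O7-C8 measuring 1.36 Å. Distances between different pairs of atoms still leave the main question open: do the two new bonds share the work evenly, or does one stand further along? Bond orders are Wiberg bond orders in the IAO basis and charges are IAO charges, at B3LYP-D3(BJ)/def2-SVP. C3-N2 has covered 38% of the way to its product bond order at the transition state, and O7-C8 has covered 42% of the way to its product bond order. O7-C8 and C3-N2 are about equally far along at the transition state, with a synchronicity of 0.94 at the transition state. How many stages does the path have? Along the path the bonds change in one stage. And where between reactant and product does the saddle point lie? The transition state is early, and on average the two forming bonds stand at 40% of their change in bond order at the transition state. The bonds of the starting partners have their own values there: the saddle point has a C3-N6 bond order of 1.42, an N2-C8 bond order of 2.35 and an N6-O7 bond order of 1.13.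

Which partner gives up charge on the way to this point? Partner A has given up 0.13 e of charge at the transition state, and partner B has taken up 0.13 e of charge at the transition state.

Now the energies. What follows is free energy (harmonic, 1 M) at ωB97M-V/def2-TZVP on geometries from B3LYP-D3(BJ)/def2-SVP in the gas phase wherever nothing else is named, with each barrier counted from the complex of the two partners. What does it cost to bend each partner into its shape at the saddle point? The electronic distortion energy of partner A at B3LYP-D3(BJ)/def2-SVP in the gas phase, 17.4 kcal/mol, is larger than that of partner B, 11.6 kcal/mol. Against those costs stands an electronic interaction energy of -21.3 kcal/mol between the two distorted partners at the transition state at B3LYP-D3(BJ)/def2-SVP in the gas phase. How high, then, is the barrier? The calculation gives a 20.9 kcal/mol barrier in free energy (harmonic, 1 M) above the complex of the two partners at ωB97M-V/def2-TZVP//B3LYP-D3(BJ)/def2-SVP in the gas phase. And where does the step end? It ends with a reaction energy of -16.3 kcal/mol in free energy (harmonic, 1 M) between the minima at the two ends of the path at ωB97M-V/def2-TZVP//B3LYP-D3(BJ)/def2-SVP in the gas phase.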